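Notes to self, starting at the reactant end of the path: two partners, each drawn as its own molecule. The whole step as drawn is `[N-:7]=[N+:4]=[O:8].Fc1ccc(C[C:5]#[CH:2])cc1>>Fc1ccc(C[c:5]2[n:7][n:4][o:8][cH:2]2)cc1`.

Left side, partner one: a chain of three atoms, N7, N4, O8. N4 sits in the middle, double-bonded to both ends, and carries the formal plus charge; N7 carries the formal minus charge. Partner two is a terminal alkyne. C2 carries the hydrogen, C5 carries a methylene group, and that methylene group is attached to a para-fluorophenyl ring. C2 and C5 are joined by the triple bond.

Right side: a five-membered ring. Three ring atoms come from the chain, two from the alkyne. Walking round it from C5: N7, N4, O8, C2, and back to C5. The methylene group stays on C5, the hydrogen stays on C2, and the formal charges on N7 and N4 are gone as drawn. Two bonds form, O8-C2 and N7-C5, so each end of the chain gets joined to one carbon of the alkyne.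

The step drawn here, read from left to right, is a 1,3-dipolar cycloaddition of nitrous oxide to an alkyne.

For the energies, unless something else is named, barriers are counted from the complex of the two partners and given in electronic energy, in the gas phase, at B3LYP-D3(BJ)/def2-SVP. For the bonds, the bond orders are of Wiberg's kind, in the IAO basis.

Two pairs of atoms to watch: O8 with C2, and N7 with C5. At 4% of the stretch of the path in which the bonds change, the electronic energy at B3LYP-D3(BJ)/def2-SVP in the gas phase is 18.9 kcal/mol above the complex of the two partners, with O8-C2 at 2.38 Å (bond order 0.07), N7-C5 at 2.37 Å (0.08).

How high is the pass between the two ends of the path? In the calculation the climb comes out as a barrier of 27.6 kcal/mol at B3LYP-D3(BJ)/def2-SVP in the gas phase, in electronic energy, above the complex of the two partners. Beside it stands a barrier of 31.4 kcal/mol at ωB97M-V/def2-TZVP//B3LYP-D3(BJ)/def2-SVP in the gas phase, in electronic energy, above the complex of the two partners.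

Where does the transition state lie? The transition state comes at 33% of the stretch of the path in which the bonds change.

How far have the two forming bonds come at that point? The two forming bonds have made 27% of their change in bond order at the transition state, on average: by that measure (under 40% early, over 60% late) it is early; where it lies on the way, in per cent of the stretch, is another measure.

Now the other side of the transition state, same atoms: O8, C2, N7, C5. At 77% of the stretch of the path in which the bonds change, the electronic energy at B3LYP-D3(BJ)/def2-SVP in the gas phase is 6.0 kcal/mol below the complex of the two partners, with O8-C2 at 1.68 Å (bond order 0.85), N7-C5 at 1.59 Å (0.97).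

The point at 77% of that stretch is not the path's end: its energy stands 35.1 kcal/mol above the minimum at the product end of the path. The calculation gives a -41.1 kcal/mol reaction energy at B3LYP-D3(BJ)/def2-SVP in the gas phase, in electronic energy, between the minima at the two ends of the path.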